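I start with what is drawn. The hydrogen member is `C=[C:2]=[N:4][CH:6]=[C:5](C)C`. The hydroxy member is `C=[C:2]=[N:4][C:6](O)=[C:5](C)C`. In both, C5 carries two methyl groups and is double-bonded to C6. C6 is bonded to N4, and N4 is double-bonded to C2. C2 also holds a double bond to a terminal methylene group, which stays outside the ring.

What has to happen? C5-C2 forms. That closes a ring of four atoms, as in `C=[C:2]1[N:4]=[CH:6][C:5]1(C)C` and `C=[C:2]1[N:4]=[C:6](O)[C:5]1(C)C`. C5-C6 drops to a single bond. C6-N4 rises to a double bond. C2-N4 drops to a single bond.

Where is the one change? It is on C6. C6 takes no part in the new bond itself. It sits between N4 and C5, next to the carbon that makes the new bond.

Now the expectation from the structures alone. The forecaster reasoned that C2 would accept electrons and C5 would supply them. It reasoned that an oxygen lone pair on C6 would push density onto C5. The forecaster thought the oxygen would also begin to conjugate with the emerging double bond at C6. It expected the hydroxy member to reach its saddle point with the lower barrier. The margin was expected to stay moderate, since the forecaster judged the group to be one atom removed from the new bond.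

I need energies now. Convention once: the level is ωB97M-V/def2-TZVP//B3LYP-D3(BJ)/def2-SVP in the gas phase and the energies are given in electronic energy, unless something else is named; a barrier is counted from the minimum at the reactant end of the path. On the direction, the blind forecast that the hydroxy member would have the lower barrier holds: the barrier in electronic energy above the minimum at the reactant end of the path at ωB97M-V/def2-TZVP//B3LYP-D3(BJ)/def2-SVP in the gas phase for the hydrogen member, 40.7 kcal/mol, is higher than that for the hydroxy member, 31.2 kcal/mol. In the calculation, the barrier in electronic energy above the minimum at the reactant end of the path at ωB97M-V/def2-TZVP//B3LYP-D3(BJ)/def2-SVP in the gas phase of the hydroxy member lies 9.5 kcal/mol below that of the hydrogen member. As for the size of that gap, the blind forecast of 2.5 kcal/mol for the gap by which the hydroxy member would lie below the other, both barriers taken in electronic energy above the minimum at the reactant end of the path at ωB97M-V/def2-TZVP//B3LYP-D3(BJ)/def2-SVP in the gas phase, came out 7.0 kcal/mol too small.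

Next I look at each saddle point. A word on terms: by bond order is meant the Wiberg bond order in the IAO basis, at B3LYP-D3(BJ)/def2-SVP. The bond to ask about is C5-C2. For that bond, the share of its change in bond order that C5-C2 has made at the transition state of the hydrogen member, 45%, and that at the transition state of the hydroxy member, 41%, are about the same. On the position along the path, the transition state is central in both members.

Where does each step end? Between the two end points, the reaction energy in electronic energy between the minima at the two ends of the path at ωB97M-V/def2-TZVP//B3LYP-D3(BJ)/def2-SVP in the gas phase for the hydrogen member, -0.5 kcal/mol, is higher than that for the hydroxy member, -12.5 kcal/mol.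

One check remains, at the level of the geometries. There the hydrogen member has a 43.3 kcal/mol barrier in electronic energy above the minimum at the reactant end of the path at B3LYP-D3(BJ)/def2-SVP in the gas phase for the hydrogen member. The hydroxy member comes to a 33.0 kcal/mol barrier in electronic energy above the minimum at the reactant end of the path at B3LYP-D3(BJ)/def2-SVP in the gas phase for the hydroxy member.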